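`COC[N+:9]([B-:7](Cl)(Cl)[CH2:1][CH:5]=[CH2:6])=[CH2:8]`

A: Start from the ring of six atoms in which the bonds change: C1, C5, C6, C8, N9 and B7. The step as drawn is `COC[N+:9]([B-:7](Cl)(Cl)[CH2:1][CH:5]=[CH2:6])=[CH2:8]>>COC[N:9]([B:7](Cl)Cl)[CH2:8][CH2:6][CH:5]=[CH2:1]`. The step drawn here, read from left to right, is a transfer of the allyl group from boron to the imine carbon within the adduct of an allylborane with an imine, over a ring of six, giving an aminoborane.

B: Which bonds change in the drawing?

A: C6-C8 forms and C1-B7 breaks. C5-C1 rises to a double bond, C6-C5 drops to a single bond, and N9-C8 drops to a single bond. The allyl group enters C8 through C6, its end that carries no boron, so C1 ends as a terminal methylene. B7 and N9 both lose their formal charges. The reacting atoms lie as a chair at the transition state.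

B: How high is that transition state? And how many different numbers can be quoted for one saddle point?

A: Take the convention first: the level is ωB97M-V/def2-TZVP//B3LYP-D3(BJ)/def2-SVP in the gas phase, the energies are given in electronic energy and a barrier is counted from the reactant at its lowest located minimum, unless something else is named. The step then faces a barrier of 7.9 kcal/mol in electronic energy above the reactant at its lowest located minimum at ωB97M-V/def2-TZVP//B3LYP-D3(BJ)/def2-SVP in the gas phase.

B: What comes in with the vibrations?

A: Zero-point energy brings a barrier of 8.3 kcal/mol in electronic energy with zero-point energy above the reactant at its lowest located minimum at ωB97M-V/def2-TZVP//B3LYP-D3(BJ)/def2-SVP in the gas phase.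

B: And enthalpy? What exactly is that quantity for a barrier?

A: The enthalpy of activation is the difference in enthalpy between the transition state and the reactant, the heat taken up in reaching the saddle point at constant pressure. The step carries a barrier of 7.5 kcal/mol in enthalpy above the reactant at its lowest located minimum at ωB97M-V/def2-TZVP//B3LYP-D3(BJ)/def2-SVP in the gas phase. At B3LYP-D3(BJ)/def2-SVP in the gas phase, enthalpy in place of electronic energy moves the barrier, counted from the reactant at its lowest located minimum, by 0.4 kcal/mol: the two values count as about the same.

B: Free energy next?

A: The harmonic treatment gives a barrier of 9.5 kcal/mol in free energy (harmonic, 1 atm) above the reactant at its lowest located minimum at ωB97M-V/def2-TZVP//B3LYP-D3(BJ)/def2-SVP in the gas phase. At B3LYP-D3(BJ)/def2-SVP in the gas phase, free energy (harmonic, 1 atm) in place of electronic energy raises the barrier, counted from the reactant at its lowest located minimum, by 1.6 kcal/mol.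

B: What happens with the low modes?

A: Handled after Grimme, they give a barrier of 9.2 kcal/mol in free energy (low modes after Grimme, 1 atm) above the reactant at its lowest located minimum at ωB97M-V/def2-TZVP//B3LYP-D3(BJ)/def2-SVP in the gas phase.

B: And the standard state?

A: The harmonic treatment then stands at a barrier of 9.5 kcal/mol in free energy (harmonic, 1 M) above the reactant at its lowest located minimum at ωB97M-V/def2-TZVP//B3LYP-D3(BJ)/def2-SVP in the gas phase. The treatment after Grimme stands at a barrier of 9.2 kcal/mol in free energy (low modes after Grimme, 1 M) above the reactant at its lowest located minimum at ωB97M-V/def2-TZVP//B3LYP-D3(BJ)/def2-SVP in the gas phase.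

B: From where is all this counted? The drawn reactant is one molecule, with two partners already joined.

A: So far the count starts at the lowest minimum of that molecule. The path has an end of its own to count from, which gives a barrier of 7.9 kcal/mol in electronic energy above the minimum at the reactant end of the path at ωB97M-V/def2-TZVP//B3LYP-D3(BJ)/def2-SVP in the gas phase.

B: Where does the step lead?

A: The step has a reaction energy of -22.8 kcal/mol in electronic energy between the minima at the two ends of the path at ωB97M-V/def2-TZVP//B3LYP-D3(BJ)/def2-SVP in the gas phase. It also has a reaction energy of -22.9 kcal/mol in electronic energy between the minima at the two ends of the path at B3LYP-D3(BJ)/def2-SVP in the gas phase.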